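What exactly changes between the two sides of this step, atom by atom?

Start with the groups that sit on the reacting atoms, which carry labels in the drawing: `C/[N:6]=[C:1](\c1ccccc1F)[O:3][c:5]1ccccc1>>C[N:6]([C:1](c1ccccc1F)=[O:3])[c:5]1ccccc1`. The step drawn here, read from left to right, is a Chapman rearrangement.

On the left stands an aryl imidate. Its central carbon, C1, carries a benzene ring with a fluorine on the ring carbon next to the point of attachment, and it is also bonded to two heteroatoms, with a double bond to N6 and a single bond to O3. N6 carries a methyl group. O3 links C1 to C5, and C5 is a ring carbon of a phenyl group with no other substituent. The chain C5, O3, C1, N6 connects the two atoms of the new bond.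

On the right stands an amide, an isomer of the molecule on the left. Here N6 has three carbon neighbours: the methyl carbon, C1 and C5. O3 has C1 as its one neighbour, and C1 is bonded to O3, N6 and the fluorinated ring.

Now compare the bonds. C5-N6 forms and C5-O3 breaks, and with that C5 passes from O3 to N6. O3-C1 rises to a double bond. C1-N6 drops to a single bond.

Reaction energies are differences between the reactant and the product, each at its lowest located minimum; electronic energies in the gas phase are used throughout; the two levels differ in how the energy is computed, not in the structures: the geometries are those of B3LYP-D3(BJ)/def2-SVP.

The reaction energy of this step is -18.5 kcal/mol at M06-2X/def2-TZVP, -19.9 kcal/mol at ωB97M-V/def2-TZVP; the shift is -1.4 kcal/mol.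

For this class (151 counted steps), the shift has a median of -1.2 kcal/mol, eight of ten from -1.7 kcal/mol to -0.7 kcal/mol; this step is among those counted and lies inside that span.

For a further step in this class, take 1.2 kcal/mol off the value at M06-2X/def2-TZVP, and the result estimates that step's reaction energy at ωB97M-V/def2-TZVP, give or take 0.5 kcal/mol, as far as that span reaches from the median; the margin tells how well the one level can stand in for the other in this class, not how accurate either is.

Worked on this step, -18.5 kcal/mol less 1.2 kcal/mol makes -19.7 kcal/mol, against -19.9 kcal/mol at ωB97M-V/def2-TZVP; the two values lie 0.2 kcal/mol apart, inside the margin.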